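On seeing `[C@H]1(N2C(c3ccccc3C2=O)=O)CCC(N(C1=O)CSC(=S)N([C:9]([O:5][C:7](C)(C)[CH3:2])=[O:1])C1CCCCC1)=O>>[C:7](C)(C)=[CH2:2].C(N1C([C@@H](N2C(=O)c3c(C2=O)cccc3)CCC1=O)=O)SC(=S)N(C1CCCCC1)[C:9](=[O:5])[OH:1]`, the forecaster pictured tertiary carbocation character at C7 that its three alkyl groups would stabilise. This is a loss of isobutene from a tert-butyl carbamate. In the drawn reactant the tert-butyl group stands on O5, and C2 is one of its methyl carbons. C9 is joined to O5, to O1 and to a nitrogen that also carries a thiocarbonyl group and a cyclohexyl ring. Three bonds change as drawn: O1-H2 forms, C7-O5 breaks and C2-H2 breaks. In the products the former H2 sits on O1, and C7 and C2 belong to isobutene.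

The forecaster reasoned that the tertiary carbon-oxygen bond would stretch well ahead of the proton transfer, with the carboxyl unit carrying growing negative charge. The transition state should be strongly asynchronous and ion-pair-like. The forecaster judged the lone pair on the nitrogen to be less available to the carbamate because of the thiocarbonyl group. The carbamate should then be a better leaving group, and its carbonyl oxygen should be somewhat less basic. In the forecaster's view the net effect would favour the polar transition state and bring the barrier modestly under that of a simple tert-butyl ester. The forecaster expected C7-O5 to be stretched far beyond its normal length, reflecting the carbocation-like character. The proton was expected to be in flight, and the forming O1-H2 bond should be clearly longer than a finished hydroxyl bond.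

The coordinates and energies rest on a neural network potential named OrbMol v2. The potential approximates ωB97M-V in def2-TZVPD. A small network taught on similar steps at the potential's target DFT level corrected each electronic energy. The measure is gas-phase electronic energy, from the starting minimum. Overall, this step carries a 13.4 kcal/mol reaction energy between the minima at either end, with the products together as one complex. For the saddle point, the calculation shows a barrier of 39.3 kcal/mol. The blind forecast of 36.0 kcal/mol for the barrier lies 3.3 kcal/mol under the calculated value. The path started from a single starting conformer.

Now the geometry. The optimised reactant has C7-O5 measuring 1.48 Å at the reactant end of the path and a C2-H2 distance of 1.09 Å at the reactant end of the path. The transition state has C7-O5 measuring 2.35 Å. The guess of 2.35 Å for C7-O5 is exactly the calculated value. Beside it, the same structure shows C2-H2 at 1.24 Å at the saddle point.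

The Wiberg bond orders are those of GFN2-xTB. For the two bonds that break, the saddle point shows a C7-O5 bond order of 0.11 at the saddle and a C2-H2 bond order of 0.56. Among the heavy-atom bonds whose order shifts, the computed structure has a C9-O1 bond order of 1.38, an O5-C9 bond order of 1.52 and a C7-C2 bond order of 1.37. For the new bond to hydrogen, the picture holds an O1-H2 bond order of 0.25.

In the product the hydroxyl group shows an O1-H2 distance of 0.98 Å in the path's last minimum. The saddle point has O1-H2 measuring 1.47 Å. The guess of 1.35 Å for O1-H2 is 0.12 Å shorter than the calculated value. Electronic energies hold no zero-point energy, and a hydrogen moves in this step.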